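How far have the two new ring bonds come at the top of this step, and what does it cost to get there?

The reaction as drawn: `FC(F)(F)[C:3]#[N+:1][S-:7].O=S(=O)(c1ccc(Cl)cc1)[C:5]#[N:6]>>O=S(=O)(c1ccc(Cl)cc1)[c:5]1[s:7][n:1][c:3](C(F)(F)F)[n:6]1`. The step drawn here, read from left to right, is a 1,3-dipolar cycloaddition of a nitrile sulfide to a nitrile. Partner A is `FC(F)(F)[C:3]#[N+:1][S-:7]`, which bears N1, C3 and S7, and partner B is `[N:6]#[C:5]S(=O)(=O)c1ccc(Cl)cc1`, which bears C5 and N6.

Start with partner A. C3 carries the trifluoromethyl group and is triply bonded to N1, and N1 carries S7, with a formal plus charge on N1 and a formal minus charge on S7. In partner B, C5 is triply bonded to N6 and bears the sulfonyl group, whose sulfur carries a chlorophenyl ring. Two bonds form: C3-N6 and S7-C5. The product has a five-membered ring. No bond is drawn as breaking; C3-N1 and N6-C5 are triple in the reactants and sit in the ring in the product. Both substituents stand on reacting carbons, C3 and C5.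

Open questions: is there an intermediate on the way, and how far does each new bond get at the saddle point? Which partner gives electrons? What does bending each partner cost?

Intermediate first. The path runs in one stage. The saddle point has a single imaginary frequency of 227i cm-1, and its structure shows C3-N6 at 2.28 Å and S7-C5 at 2.59 Å at the transition state. At the other end of the path stand C3-N6 measuring 1.37 Å at the product end of the path and S7-C5 measuring 1.74 Å.

Charges are IAO charges and bond orders are Wiberg bond orders in the IAO basis, at B3LYP-D3(BJ)/def2-SVP. Which of the two new bonds has come further? The saddle point has C3-N6 with a bond order of 0.18 at the transition state and S7-C5 with a bond order of 0.23. The two old triple bonds show C3-N1 with a bond order of 2.28 and N6-C5 with a bond order of 2.65. C3-N6 stands at 14% of its change in bond order, and S7-C5 stands at 18% of its change in bond order. S7-C5 and C3-N6 are about equally far along at the transition state. The two forming bonds have made 16% of their change in bond order on average at the transition state, and the saddle point is early.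

Now the electrons. Partner A has given up 0.14 e of charge at the transition state, and partner B has taken up 0.14 e of charge at the transition state. On the frontier orbitals, the gap from the HOMO of partner A to the LUMO of partner B at B3LYP-D3(BJ)/def2-SVP, 4.5 eV, is smaller than the gap from the HOMO of partner B to the LUMO of partner A at B3LYP-D3(BJ)/def2-SVP, 6.3 eV.

Next, the energies. Energies are given in free energy (harmonic, 1 M) at ωB97M-V/def2-TZVP//B3LYP-D3(BJ)/def2-SVP in the gas phase, unless something else is named, and a barrier is counted from the separated molecules. What does it cost, in electronic energy, to bend each partner into shape? The electronic distortion energy of partner B at B3LYP-D3(BJ)/def2-SVP in the gas phase, 4.2 kcal/mol, is smaller than that of partner A, 9.9 kcal/mol. Against that stands an electronic interaction energy of -17.1 kcal/mol between the two distorted partners at the transition state at B3LYP-D3(BJ)/def2-SVP in the gas phase.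

And the height of the top? The calculation gives an 11.2 kcal/mol barrier in free energy (harmonic, 1 M) above the separated molecules at ωB97M-V/def2-TZVP//B3LYP-D3(BJ)/def2-SVP in the gas phase. Where does the step end? The path closes with a -58.7 kcal/mol reaction energy in free energy (harmonic, 1 M) between the separate, relaxed molecules of the two sides at ωB97M-V/def2-TZVP//B3LYP-D3(BJ)/def2-SVP in the gas phase.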